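`CS[CH:2]=[C:5]=O.Fc1cc(F)cc([CH:3]=[O:4])c1>>CS[C@H:2]1[C:5](=O)[O:4][C@@H:3]1c1cc(F)cc(F)c1`

`O=[C:5]=[CH:2]F.Fc1cc(F)cc([CH:3]=[O:4])c1>>O=[C:5]1[C@@H:2](F)[C@H:3](c2cc(F)cc(F)c2)[O:4]1`

Each of the two reactions drawn here, read from left to right, is a [2+2] cycloaddition of a ketene with a carbonyl compound to a beta-lactone.

Both reactions share the same carbonyl partner, an aromatic aldehyde: a benzene ring carrying a formyl group, whose carbon is C3 and whose oxygen is O4, and two fluorine atoms, each meta to the ring carbon that holds the formyl group. Both also share the ketene core, in which C2 is double-bonded to C5 and C5 is double-bonded to an oxygen atom that stays on C5 as the carbonyl oxygen of the product. In the methylthio member and in the fluoro member alike, two bonds form: C2-C3 joins the terminal ketene carbon to the aldehyde carbon, and C5-O4 joins the central ketene carbon to the aldehyde oxygen. As drawn, no bond breaks; C2-C5 drops to a single bond, and C3-O4 drops to a single bond. The one change between the members is the group on C2, which also carries one hydrogen atom: a methylthio group, bonded through sulfur, in the methylthio member, and a fluorine atom in the fluoro member. This group stands directly on a reacting atom, the one that forms the new bond to C3. The two fluorines on the aromatic ring lie further off and are present in both members. Each product is a beta-lactone, a four-membered ring of three carbons and one oxygen. The ring runs from C2 through C3, O4 and C5 back to C2; C5 is the lactone carbonyl carbon, C3 bears the difluorophenyl ring and one hydrogen, and C2 keeps the varied group and its hydrogen. C2 and C3 are both drawn as stereocentres.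

The barriers are given in electronic energy, in the gas phase; a gap is called only where it is larger than 1.0 kcal/mol; the zero of both barriers is the separated molecules; the geometries come from B3LYP-D3(BJ)/def2-SVP for both levels. The barriers at B3LYP-D3(BJ)/def2-SVP are 12.6 kcal/mol for the methylthio member and 5.9 kcal/mol for the fluoro member; the fluoro member's is the lower by 6.7 kcal/mol. At B3LYP-D3(BJ)/def2-TZVP, the methylthio member has a barrier of 15.4 kcal/mol and the fluoro member one of 7.7 kcal/mol, a gap of 7.7 kcal/mol with the fluoro member as the lower. The barriers move by +2.8 kcal/mol for the methylthio member and by +1.8 kcal/mol for the fluoro member between B3LYP-D3(BJ)/def2-SVP and B3LYP-D3(BJ)/def2-TZVP; taken as the fluoro member's barrier less the methylthio member's, the gap is -6.7 kcal/mol at B3LYP-D3(BJ)/def2-SVP and -7.7 kcal/mol at B3LYP-D3(BJ)/def2-TZVP, a move of 1.0 kcal/mol. With 461 pairs of 357 reactions of this class counted, the same change of level moves a barrier by 2.8 kcal/mol in the median and a pair's gap by 0.4 kcal/mol, sizes without sign; eight of ten gaps move by 0.8 kcal/mol or less; counted over the 338 pairs whose gap is called at B3LYP-D3(BJ)/def2-SVP: the same order at B3LYP-D3(BJ)/def2-TZVP in 323, the other order in none, too close to call in 15; this pair is among those counted. If a further pair of this class is in question, the gap at B3LYP-D3(BJ)/def2-SVP stands for the gap at B3LYP-D3(BJ)/def2-TZVP, give or take 0.8 kcal/mol in eight cases of ten; the barriers themselves move at least twice as far: 2.8 kcal/mol in the median against 0.4 kcal/mol; these numbers are on the change of level alone, not on how true either level is. For this pair the gap's move is 1.0 kcal/mol: beyond the 0.8 kcal/mol that covers eight cases of ten; and the order stands: the lower barrier is the fluoro member's at B3LYP-D3(BJ)/def2-SVP and at B3LYP-D3(BJ)/def2-TZVP.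

How often such an estimate holds was counted on some computed cases of the class; for further cases it may hold less often.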